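`c1(-n2nc3c(n2)c(O)nc(N)n3)cc(ccc1)C(N[CH2:2][C@H:1]1[CH2:3][CH2:5][CH2:4][CH2:8][C@@H:6]1[OH:7])=O`

Two groups sit on neighbouring ring carbons here: C1 carries the methylene C2, which leads through an amide to a benzene ring and then to a fused aromatic heterocycle bearing amino and hydroxyl groups, and C6 carries the hydroxyl oxygen O7. Here is the drawing: `c1(-n2nc3c(n2)c(O)nc(N)n3)cc(ccc1)C(N[CH2:2][C@H:1]1[CH2:3][CH2:5][CH2:4][CH2:8][C@@H:6]1[OH:7])=O` The atoms to follow are the ring carbons C1-C3-C5-C4-C8-C6, with C6 bonded back to C1. What happens here is a cyclohexane ring moving out of its chair. All bonds stay put through this step, and only the ring torsions turn. A neural network potential named OrbMol v2 yielded both energies and geometries.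

The forecaster saw a trans-disubstituted cyclohexane in a favourable chair, free of axial crowding, with the two neighbouring groups gauche to each other. It reasoned that the hydroxyl on C6 could reach the amide hanging from C2, either accepting the amide hydrogen or donating to the carbonyl oxygen, and that this contact helped stabilise the start in the gas phase. Leaving the chair meant forcing part of the ring towards eclipsing through a half-chair-like crest, and it took the parent ring's cost as its baseline, mostly torsional strain inside the ring, with the remote aromatic rings simply riding along on the flexible link. It mistakenly thought that eclipsing near the C1-C6 bond squeezed the two groups a little (flattening the ring at that bond in fact turns this trans pair apart), though it allowed that the crest could be routed to place the torsion elsewhere in the ring. The twist-boat kept both groups roomy and pseudo-equatorial, but their shifted dihedral angle weakened the hydrogen bond unless the side chain adjusted. It therefore settled on values slightly above the parent ring's for both the crest and the twist-boat.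

Geometry comes first in these notes. C2 on C1 is equatorial and O7 on C6 is equatorial in the starting chair. A chair stands at the start and a twist-boat at the end. The total pucker of the ring goes from 0.58 Å in the chair to 0.59 Å at the top and to 0.79 Å in the twist-boat.

Now for the energy side. Gas-phase electronic energy is meant, measured from the starting minimum. The calculation puts a barrier of 10.9 kcal/mol on this path. The path was traced from a single starting conformer. The guess of 11.2 kcal/mol for the barrier ended up 0.3 kcal/mol too high. The potential imitates ωB97M-V in def2-TZVPD. Next comes the endpoint. The step ends 5.8 kcal/mol above its start. That leaves 5.1 kcal/mol for the reverse step. On end minus start the forecaster offered 6.5 kcal/mol, which is 0.7 kcal/mol too high. The inverted chair lies beyond this step and was not computed.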